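Here is the step on the board today: `c1cnc(c(n1)[C@]([NH+:1]1CCCC1)(OCC(F)(F)F)[O-:9])C(=O)Nc1nc(n[nH]1)-c1cccs1.c1c[nH:3][c:4](cc1)=[O:2]>>[nH]1c(nc(n1)-c1cccs1)NC(c1nccnc1[C@](OCC(F)(F)F)([OH:9])[N:1]1CCCC1)=O.c1[c:4]([n:3]ccc1)[OH:2]`. The forecaster thought that the pyridone would bridge the two charged centres of the substrate. In kind, the step is a proton relay via 2-pyridone which converts a zwitterionic tetrahedral adduct into the neutral one.

Read the drawing with me. In the substrate, N1 carries H1 and a formal plus charge, and O9 carries a formal minus charge. In the pyridone, N3 carries H3, and O2 is double-bonded to C4. Two bonds form, O9-H3 and H1-O2, and two break, N1-H1 and N3-H3. In the products, both formal charges are gone.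

What can you reason from the structures alone? The forecaster reasoned that the charge separation should be a strong driving force. It assumed that the two contacts to the pyridone would be strong and short in the reactants, so that little movement of the heavy atoms would be needed. How basic should O9 be? The forecaster judged that the trifluoroethoxy group, the pyrazine ring and the ammonium centre should weaken the alkoxide somewhat. The alkoxide should remain a strong base toward the nitrogen-hydrogen group of the pyridone. The forecaster expected H1 to be very acidic because N1 sits on a carbon bearing two oxygens. The forecaster concluded that these features should keep the barrier down.

And the saddle point? The forecaster reasoned that the motion of H3 toward O9 should matter most because it would neutralise the concentrated negative charge. It pictured H3 past the midpoint toward O9, with N3-H3 stretched.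

Now to the calculation. The origin of structures and energies is OrbMol v2, which is a neural network potential. Gas-phase electronic energy is meant, measured from the reactant-side minimum, unless said otherwise; at the start of the path the molecules lie together as one complex.

How high is the step? The calculation returns a barrier that comes to 5.5 kcal/mol. The blind guess of 3.0 kcal/mol for the barrier proved 2.5 kcal/mol too low. For the step as a whole, you have a reaction energy that comes to 0.0 kcal/mol between the minima at either end, where the products stay together as one complex. At this level and between these minima, the step falls short of the strong driving force that the forecaster expected. The path was traced from one initial conformer.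

Next come the bonds. GFN2-xTB yielded the Wiberg bond orders. In the reactants you find N1-H1 of length 1.05 Å at the reactant end of the path and N3-H3 at 1.05 Å at the reactant end of the path.

Turn to the saddle point and begin at the alkoxide oxygen. The structure has an O9-H3 bond order of 0.48 in the transition state and O9-H3 at 1.16 Å at the saddle point. The guess of 1.15 Å for O9-H3 was 0.01 Å too short.

What happens at the carbonyl oxygen? The transition state has an H1-O2 bond order of 0.20 and H1-O2 at 1.47 Å at the transition state. The bond to the ammonium nitrogen appears there with an N1-H1 bond order of 0.69 and N1-H1 at 1.10 Å at the saddle. Within the pyridone, the computed saddle point shows an O2-C4 bond order of 1.33.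

In the product, the two bonds that form appear as O9-H3 at 1.00 Å at the end of the path and H1-O2 at 1.00 Å at the path's end.

That leaves the bond between the pyridone nitrogen and its proton. At the transition state, you read an N3-H3 bond order of 0.38 in the transition state and N3-H3 at 1.34 Å at the saddle point. The guess of 1.33 Å for N3-H3 came out 0.01 Å too short. The potential imitates ωB97M-V in def2-TZVPD. A correction fitted to DFT on steps of this kind lowered the energy of the saddle point by three tenths of a kcal/mol.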